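Question: `C=C[C:3](N)([OH:6])[CH:8](C)[C:7](O)=[O:5]>>C=C[C:3](N)=[O:6].C[CH:8]=[C:7](O)[OH:5]` Which bond has come furthest at the transition state: the carbon-carbon bond between the carbinol carbon and the methyl-bearing carbon, or a bond of the migrating hydrogen to oxygen?

Answer: The reactant `C=C[C:3](N)([OH:6])[CH:8](C)[C:7](O)=[O:5]` has a vinyl, an amino and a hydroxyl group on the carbon next to the carbon alpha to a carboxylic acid. It splits into `C=C[C:3](N)=[O:6]` and `C[CH:8]=[C:7](O)[OH:5]`. O5-H6 forms, while H6-O6 and C8-C3 break. For the two fragments, where the path ends, the product molecules lie side by side in one complex.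

The Wiberg bond orders (IAO basis, at B3LYP-D3(BJ)/def2-SVP) of the bonds that change, each at the reactant end of the path, at the transition state and at the product end: O5-H6 0.07, 0.32, 0.72; H6-O6 0.80, 0.54, 0.14; C8-C3 0.91, 0.26, 0.00; C3-O6 0.99, 1.26, 1.59; C7-C8 0.97, 1.37, 1.72; C7-O5 1.73, 1.35, 1.06.

C8-C3 links the carbinol carbon to the methyl-bearing carbon, and O5-H6 joins the hydroxyl hydrogen to the carbonyl oxygen of the acid group; of the bonds that form or break, C8-C3, which breaks, has come furthest at the transition state, 71% of its change in bond order, and O5-H6, which forms, least, 39%. The transition state has a single imaginary frequency of 544i cm-1; of the stretching of the three forming and breaking bonds in that mode O5-H6 makes up the largest share, 57%.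

In e, and once more in the order reactant end of the path, transition state, product end, the named atoms bear these IAO charges, at B3LYP-D3(BJ)/def2-SVP: H6 0.34, 0.33, 0.34; O6 -0.54, -0.48, -0.49; C3 0.33, 0.41, 0.43; C8 -0.18, -0.28, -0.30; C7 0.52, 0.45, 0.38; O5 -0.46, -0.53, -0.52.

C8 is the carbon that bears the methyl group and sits beside the acid carbon C7; among the named atoms C8 has become more negative by 0.10 e on the way to the transition state, more than any other. By the transition state the larger part of the shift in charge on the named atoms has taken place. The Wiberg orders of an atom's own changing bonds, summed at the reactant end of the path, then at the transition state, then at the product end: C8 (C8-C3 and C7-C8): 1.88, 1.63, 1.72, with a value at the transition state that is neither its lowest nor its highest by as much as 0.10.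

For the cleavage of C8-C3 with transfer of H6, the calculation gives a barrier of 28.4 kcal/mol in electronic energy above the minimum at the reactant end of the path at ωB97M-V/def2-TZVP//B3LYP-D3(BJ)/def2-SVP in the gas phase.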